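`C[CH:8]=[CH2:9].FC(F)(F)[C:2](=[O:10])[O:4][OH:3]`

In the reaction as drawn, a methyl group and one hydrogen sit on C8, two hydrogens sit on C9, and a trifluoromethyl group sits on C2, which also bears O10 and O4: `C[CH:8]=[CH2:9].FC(F)(F)[C:2](=[O:10])[O:4][OH:3]>>C[C@@H:8]1[CH2:9][O:3]1.FC(F)(F)[C:2]([OH:10])=[O:4]`. As drawn, from left to right, this step is an epoxidation of an alkene by a peracid (the Prilezhaev reaction). On the left stand propene, with its C9-C8 double bond, and trifluoroperacetic acid, in which C2 is doubly bonded to O10 and singly bonded to O4, and O4 is joined to O3, the oxygen that carries H3. On the right stand methyloxirane, whose ring is made up of C8, C9 and O3, and trifluoroacetic acid, in which C2 is doubly bonded to O4 and singly bonded to O10, the oxygen that now carries H3. Three bonds are new on the product side: C9-O3, C8-O3 and H3-O10. Two are gone: O3-O4 and O3-H3. The C9-C8 bond drops to a single bond, C2-O10 drops to a single bond, and O4-C2 rises to a double bond. C8 is a stereocentre in the product, drawn with one configuration. All energies are electronic energies in the gas phase; one set of geometries, optimised at B3LYP-D3(BJ)/def2-SVP, serves both levels; by reaction energy is meant the difference between the separate, relaxed molecules of the two sides. From B3LYP-D3(BJ)/def2-SVP to B3LYP-D3(BJ)/def2-TZVP this step's reaction energy goes from -51.4 kcal/mol to -49.1 kcal/mol: a shift of +2.3 kcal/mol. Over 503 counted steps of this class, the median shift is +2.8 kcal/mol and eight of ten fall between +2.3 kcal/mol and +3.4 kcal/mol; this step is among those counted and lies at the lower end of that span. For a further step in this class, add 2.8 kcal/mol to its reaction energy at B3LYP-D3(BJ)/def2-SVP to estimate the one at B3LYP-D3(BJ)/def2-TZVP, give or take 0.6 kcal/mol (how far the span above reaches from its median); the margin is on the shift between the two levels alone, not on how accurate either level is. On this step: -51.4 kcal/mol plus 2.8 kcal/mol gives -48.6 kcal/mol; the calculation at B3LYP-D3(BJ)/def2-TZVP has -49.1 kcal/mol, a gap of 0.5 kcal/mol, inside the margin.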